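Which bonds change in the step `C=[C:8](C)[N:5](C)C.[H]/N=[CH:9]\N>>[H]/N=[C:9](\N)[N:5](C)C.C=[CH:8]C`, in what sequence, and how high is its barrier?

C8 carries a methyl group and the dimethylamino nitrogen N5, and its double bond leads to a methylene end. C9 carries H9 and an amino group, and its double bond leads to an imine nitrogen. Two bonds form, C8-H9 and N5-C9, and two break, C9-H9 and N5-C8. The dimethylamino group passes from C8 to C9, and H9 passes from C9 to C8. At the transition state the reacting atoms form a ring of four atoms.

From the structures one would expect the nucleophilic nitrogen N5 to attack the electrophilic carbon C9. The forecaster reasoned that H9 would then take on hydride-like character and be pushed onto C8. Therefore the forecaster expected the loosening of C9-H9 to come before the cleavage of N5-C8. The cleavage should finish in a second phase past the transition state, so the forecaster pictured a path in two stages. The forecaster pictured H9 midway between C9 and C8 at the transition state, and it concluded that this point would be central. The forecaster argued that poor orbital overlap in the hydrogen shift would raise the barrier, and it expected the push of the dimethylamino group and the pull at C9 to keep the value down.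

Two conventions apply to the answer. Unless something else is named, an energy here is an electronic energy at B3LYP-D3(BJ)/def2-SVP in the gas phase, and a barrier is counted from the complex of the two partners. By bond order is meant the Wiberg bond order in the IAO basis, by charge the IAO charge.

Where does the transition state lie? The transition state lies at 55% of the stretch of the path in which the bonds change. The atom to look at there is H9. At 55% of the stretch of the path in which the bonds change the electronic energy at B3LYP-D3(BJ)/def2-SVP in the gas phase is 88.3 kcal/mol above the complex of the two partners, with C8-H9 at 1.43 Å (bond order 0.47), N5-C9 at 1.58 Å (0.78), C9-H9 at 1.65 Å (0.27), N5-C8 at 1.56 Å (0.83). The forecaster pictured H9 midway, but by both length and bond order it lies nearer to C8 than to C9. On the position of the transition state, the blind forecast that the transition state would be central holds: the four forming and breaking bonds have made 55% of their change in bond order at the transition state, on average: by that measure (under 40% early, over 60% late) it is central; where it lies on the way, in per cent of the stretch, is another measure.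

How high is the barrier? The step carries a barrier of 90.5 kcal/mol in electronic energy above the complex of the two partners at ωB97M-V/def2-TZVP//B3LYP-D3(BJ)/def2-SVP in the gas phase. Beside it stands a barrier of 88.3 kcal/mol in electronic energy above the complex of the two partners at B3LYP-D3(BJ)/def2-SVP in the gas phase. The blind forecast of 42.0 kcal/mol for the barrier in electronic energy above the complex of the two partners at B3LYP-D3(BJ)/def2-SVP in the gas phase lies 46.3 kcal/mol under the calculated value.

Do the four bonds change together or one after the other? Along the path N5-C9 changes before C8-H9, and along the path C9-H9 and C8-H9 change together. Along the path C8-H9 changes before N5-C8. For the two bonds that break, the blind forecast that C9-H9 would change before N5-C8 along the path holds: along the path N5-C8 lags behind C9-H9. The forecast that the path would run in two stages does not hold: along the path the bonds change in one stage.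

The bond to watch next is N5-C8. At 98% of the stretch of the path in which the bonds change the electronic energy at B3LYP-D3(BJ)/def2-SVP in the gas phase is 34.1 kcal/mol above the complex of the two partners, with C8-H9 at 1.10 Å (bond order 0.93), N5-C9 at 1.41 Å (1.05), C9-H9 at 2.26 Å (0.00), N5-C8 at 2.03 Å (0.19). The point at 98% of that stretch is not the path's end: its energy stands 37.9 kcal/mol above the minimum at the product end of the path. The calculation gives a -3.8 kcal/mol reaction energy in electronic energy between the minima at the two ends of the path at B3LYP-D3(BJ)/def2-SVP in the gas phase.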